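What becomes of each atom when this carboxylic acid meets this carbodiimide?

Start with the groups at the reacting atoms. The carbodiimide `C[N:6]=[C:5]=[N:4]c1ccc([N+](=O)[O-])cc1` has a methyl group on N6 and an aryl ring on N4, and that ring bears a nitro group para to N4. Between those two nitrogens stands C5, with a double bond to each. The acid `[O:3]=[CH:1][OH:2]` has one hydrogen on its carbon C1, a doubly bonded oxygen O3 and a hydroxyl oxygen O2 that holds H2. The product side is one molecule, `C/[N:6]=[C:5](/[NH:4]c1ccc([N+](=O)[O-])cc1)[O:3][CH:1]=[O:2]`.

As drawn, from left to right, this step is an addition of a carboxylic acid to a carbodiimide over a ring of six, giving the O-acylisourea.

Compare the two sides bond by bond. Two bonds are new on the product side, N4-H2 and C5-O3, and one is gone, O2-H2. H2 has left O2 and stands on N4, the nitrogen with the aryl ring. N6, the nitrogen with the methyl group, gains no hydrogen in this drawing. The acid is joined to the former carbodiimide through O3, the oxygen that was doubly bonded to C1, and the hydroxyl oxygen O2 forms no bond to C5. N4-C5 drops to a single bond. Inside the acid part, O3-C1 drops to a single bond and C1-O2 rises to a double bond. C1 and its hydrogen end as a formyl group on O3, with O2 as its doubly bonded oxygen.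

The level is B3LYP-D3(BJ)/def2-SVP in the gas phase, for geometries and harmonic frequencies too; for both reaction energies the reactant side's energy is taken off the product side's: a difference between the separate, relaxed molecules of the two sides; in this class two molecules become one. This step has an electronic reaction energy of -19.6 kcal/mol; with zero-point energy it stands at -16.7 kcal/mol: a correction of +2.9 kcal/mol. Zero-point energy is what vibrations hold even at absolute zero, and the correction is its change from the reactant side to the product side; one molecule made from two has more vibrations than the two had together. Whatever the class, over 30,156 computed steps in which two molecules become one, the largest with 28 non-hydrogen atoms, the median of the corrections is +4.5 kcal/mol and four in five fall between +3.4 kcal/mol and +5.6 kcal/mol; for a step whose class is not counted, that gives the rule by the count of molecules: electronic reaction energy plus 4.5 kcal/mol, margin 1.1 kcal/mol. That count is mostly of cycloadditions, though, and a whole class of any kind can lie outside its margin. +2.7 kcal/mol is the median correction of 71 counted steps of this one class; four in five of them lie from +2.5 kcal/mol to +3.0 kcal/mol; this step's own correction lies inside that range. The reaction energy with zero-point energy of a further step of this class is estimated as its electronic reaction energy plus 2.7 kcal/mol, the margin being 0.3 kcal/mol (how far that range reaches from its median: at least four in five of the counted steps stay within that margin); it is the correction's spread that the margin measures: how accurate the reaction energy is at this level is another matter. The rule by the count of molecules, worked on this step, gives -15.1 kcal/mol where the calculation has -16.7 kcal/mol: 1.6 kcal/mol apart, outside that rule's margin of 1.1 kcal/mol. With the class's median instead, -19.6 kcal/mol plus 2.7 kcal/mol makes -16.9 kcal/mol, 0.2 kcal/mol away from the computed -16.7 kcal/mol, inside the class's margin of 0.3 kcal/mol; here the class's rule comes nearer.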